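`C[N-:5][N+:3]#[C:9]c1ccc(F)cc1.COC[C:4]#[CH:6]>>COC[c:4]1[c:9](-c2ccc(F)cc2)[n:3][n:5](C)[cH:6]1`

`C[N-:5][N+:3]#[C:9]c1ccc(F)cc1.CCO[C:4]#[CH:6]>>CCO[c:4]1[c:9](-c2ccc(F)cc2)[n:3][n:5](C)[cH:6]1`

The two reactions drawn here belong to one class: read from left to right, each is a 1,3-dipolar cycloaddition of a nitrile imine to an alkyne.

Same in both: the nitrile imine `C[N-:5][N+:3]#[C:9]c1ccc(F)cc1`. Its chain runs from N5, which carries a methyl group and the formal negative charge, through N3, which carries the formal positive charge, to C9, joined to N3 by a triple bond as drawn. C9 also bears a phenyl ring with fluorine in the para position. Also the same: the alkyne end, a terminal C6 with its hydrogen, triple-bonded to C4. The alkyne partner of the methoxymethyl member is `COC[C:4]#[CH:6]`, that of the ethoxy member `CCO[C:4]#[CH:6]`.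

Bonds, alike for both members: two new ones form, C9-C4 and N5-C6. Nothing breaks as drawn. C9-N3 and C4-C6 are triple bonds in the reactants and stand as ring bonds in the products.

The one change is the group on C4, and C4 is an atom that gains a bond, which puts the group directly on a reacting atom. In the methoxymethyl member, C4 holds a methylene carbon, then oxygen, then methyl. In the ethoxy member, C4 holds the oxygen directly, then the ethyl chain. Each group has two carbons and one oxygen; the atom attached to C4 is what differs.

Products: pyrazoles, five-membered rings running N3, N5, C6, C4, C9, with methyl on N5, hydrogen on C6 and the fluorophenyl ring on C9. The methoxymethyl member gives `COCc1cn(C)nc1-c1ccc(F)cc1`, the ethoxy member `CCOc1cn(C)nc1-c1ccc(F)cc1`.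

The kind of energy and the level stay the same throughout: electronic energy, at B3LYP-D3(BJ)/def2-SVP; which barrier is the lower is said only for gaps over 1.0 kcal/mol; the energies in both media rest on the geometries optimised in the gas phase; both members' barriers are counted from the separated molecules.

In the gas phase the barrier is 2.7 kcal/mol for the methoxymethyl member and 3.2 kcal/mol for the ethoxy member; with 0.5 kcal/mol between the two, the barriers are too close to call.

The methoxymethyl member's barrier stands at 4.1 kcal/mol and the ethoxy member's at 5.5 kcal/mol in a conductor-like polarizable continuum model of acetonitrile: the methoxymethyl member has the lower one, by 1.4 kcal/mol.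

The barriers move by +1.4 kcal/mol for the methoxymethyl member and by +2.3 kcal/mol for the ethoxy member between the gas phase and the conductor-like model of acetonitrile; the gap, the ethoxy member's barrier less the methoxymethyl member's, goes from +0.5 kcal/mol to +1.4 kcal/mol: a move of 0.9 kcal/mol.

Among 35 counted pairs that 56 reactions of the class form, a gap moves by 0.5 kcal/mol in the median where a barrier moves by 1.8 kcal/mol (sizes alone), and by 0.8 kcal/mol or less in eight pairs of ten; among the 20 pairs with a called gap in the gas phase the order is the same in the conductor-like model of acetonitrile for 15, the other way round for none and too close to call for 5; this pair is one of those counted.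

For a further pair of this class, the gap in the conductor-like model of acetonitrile is estimated as the gap in the gas phase, plus or minus 0.8 kcal/mol in eight cases of ten; a barrier by itself moves by 1.8 kcal/mol in the median, at least twice as far as a gap (0.5 kcal/mol); what is counted is how the change of medium carries through a pair, not the error of the continuum model.

Worked on this pair: a move of 0.9 kcal/mol, beyond the 0.8 kcal/mol that eight of ten keep; in the gas phase the two are too close to call; in the conductor-like model of acetonitrile the methoxymethyl member has the lower barrier.

How often such an estimate holds was counted on some computed cases of the class; for further cases it may hold less often.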